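`CCOC(=O)[N-:6]/[N+:7](C)=[N:3]/C.Cl[C:2]#[CH:1]>>CCOC(=O)[N:6]1[N:7](C)[N:3](C)[C:2](Cl)=[CH:1]1`

`C/[N:3]=[N+:7](\C)[N-:6]C(=O)C(F)(F)F.Cl[C:2]#[CH:1]>>C[N:3]1[N:7](C)[N:6](C(=O)C(F)(F)F)[CH:1]=[C:2]1Cl`

Read from left to right, both reactions drawn here are of one class: each is a 1,3-dipolar cycloaddition of an azimine to an alkyne.

Same in both: the alkyne and the azimine core. The alkyne has chlorine on C2 and hydrogen on C1, with the triple bond C2-C1 between them. The azimine is a chain of three nitrogens: N3, N7, N6. N3 carries a methyl group and is drawn double-bonded to N7. N7 carries a methyl group too, plus the formal positive charge. N6 is single-bonded to N7 and has the formal negative charge. Note to self: the chain ends, N3 and N6, are the atoms that meet the alkyne.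

Two bonds form, N3-C2 and N6-C1. Nothing is cut outright: N3-N7 drops to a single bond and C2-C1 drops to a double bond.

The one group that changes stands on N6, an atom that gains a bond. The ethoxycarbonyl member has an ethyl ester group there; the trifluoroacetyl member has a carbonyl carrying a trifluoromethyl group. In each, the carbonyl carbon is bonded straight to N6, so the group hangs directly on a reacting atom.

Each product is a neutral five-membered ring of N6, N7, N3, C2 and C1, with the changed group still on N6.

At 1.0 kcal/mol or less a gap counts as too close to call; one set of geometries, from B3LYP-D3(BJ)/def2-SVP, serves both levels; the kind of energy and the medium stay the same throughout: electronic energy, in the gas phase; the two barriers have the same kind of zero: the separated molecules.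

The ethoxycarbonyl member's barrier stands at 13.1 kcal/mol and the trifluoroacetyl member's at 14.7 kcal/mol at B3LYP/def2-SVP; the gap is 1.6 kcal/mol, and the lower barrier is the ethoxycarbonyl member's.

At B3LYP-D3(BJ)/def2-SVP one finds a barrier of 4.8 kcal/mol for the ethoxycarbonyl member and of 6.3 kcal/mol for the trifluoroacetyl member, a gap of 1.5 kcal/mol with the ethoxycarbonyl member as the lower.

Between B3LYP/def2-SVP and B3LYP-D3(BJ)/def2-SVP the two barriers move by -8.3 kcal/mol (the ethoxycarbonyl member) and -8.4 kcal/mol (the trifluoroacetyl member): the gap (the trifluoroacetyl member's barrier less the ethoxycarbonyl member's) goes from +1.6 kcal/mol to +1.5 kcal/mol and so moves by 0.1 kcal/mol.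

Among 354 counted pairs that 297 reactions of the class form, a barrier's move has a median size of 8.6 kcal/mol, a gap's move one of 0.4 kcal/mol, and eight of ten gaps move by no more than 0.8 kcal/mol; where the gap is called at B3LYP/def2-SVP, in 214 pairs, the order holds at B3LYP-D3(BJ)/def2-SVP in 196, turns in 2 and is too close to call in 16; the class's count takes in this pair too.

Should a further pair of this class come up, the gap at B3LYP/def2-SVP carries over to B3LYP-D3(BJ)/def2-SVP as it is, within 0.8 kcal/mol in eight cases of ten; against a gap's 0.4 kcal/mol, a barrier's own median move is 8.6 kcal/mol: twice as much or more; what is counted is what the change of level does to a pair's gap, not the error of either level.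

Worked on this pair: a move of 0.1 kcal/mol, within the allowance of 0.8 kcal/mol; the order of the two holds, with the ethoxycarbonyl member the lower at B3LYP/def2-SVP as at B3LYP-D3(BJ)/def2-SVP.

How often such an estimate holds was counted on some computed cases of the class; for further cases it may hold less often.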